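Two molecules stand on the left and one ring on the right: `CS(=O)(=O)[N:7]=[N+:4]=[N-:3].C[Se][CH:5]=[CH2:9]>>C[Se][C@@H:5]1[N:7](S(C)(=O)=O)[N:4]=[N:3][CH2:9]1`. In the azide chain, N7 carries the methylsulfonyl group, N3 is the bare terminal nitrogen, and N4 lies between them. On the alkene, C5 carries the selenium atom with its methyl group, and C9 is a methylene end with hydrogens alone.

Which bonds must change? N7-C5 forms and N3-C9 forms, so the nitrogen with the sulfonyl group ends up on the carbon with the selenium, and the bare nitrogen ends up on the methylene end. C5-C9 drops to a single bond, and N7-N4 drops to a single bond. The product holds a ring of five atoms: N7, N4, N3, C9 and C5.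

As drawn, from left to right, this step is a 1,3-dipolar cycloaddition of an azide to an alkene.

How high is the saddle point between these molecules, and can one number describe it? A height needs a convention, and here the level is ωB97M-V/def2-TZVP//B3LYP-D3(BJ)/def2-SVP in the gas phase, energies are told in electronic energy and a barrier is measured from the separated molecules, save where something else is named. The saddle point stands at a 17.9 kcal/mol barrier at ωB97M-V/def2-TZVP//B3LYP-D3(BJ)/def2-SVP in the gas phase, in electronic energy, above the separated molecules.

What becomes of that figure once the vibrations count? With zero-point energy, the calculation arrives at a 19.1 kcal/mol barrier at ωB97M-V/def2-TZVP//B3LYP-D3(BJ)/def2-SVP in the gas phase, in electronic energy with zero-point energy, above the separated molecules. For comparison, at B3LYP-D3(BJ)/def2-SVP in the gas phase, electronic energy with zero-point energy in place of electronic energy raises the barrier, counted from the separated molecules, by 1.2 kcal/mol.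

What does enthalpy say? The enthalpy of activation is the difference in heat content, at constant pressure, between the saddle point and the separated molecules, with the thermal motion of each counted in. For this step, the enthalpy value is an 18.6 kcal/mol barrier at ωB97M-V/def2-TZVP//B3LYP-D3(BJ)/def2-SVP in the gas phase, in enthalpy, above the separated molecules. Beside it, at B3LYP-D3(BJ)/def2-SVP in the gas phase, enthalpy in place of electronic energy moves the barrier, counted from the separated molecules, by 0.7 kcal/mol: the two values count as about the same.

Where does the saddle point stand when free energy is the measure? The harmonic treatment of the vibrations brings a 32.4 kcal/mol barrier at ωB97M-V/def2-TZVP//B3LYP-D3(BJ)/def2-SVP in the gas phase, in free energy (harmonic, 1 atm), above the separated molecules.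

Two choices inside free energy are still open: the handling of the low modes and the standard state. Taking the low modes after Grimme, the calculation places the step at a 32.9 kcal/mol barrier at ωB97M-V/def2-TZVP//B3LYP-D3(BJ)/def2-SVP in the gas phase, in free energy (low modes after Grimme, 1 atm), above the separated molecules. On the molar standard state, the harmonic treatment brings a 30.5 kcal/mol barrier at ωB97M-V/def2-TZVP//B3LYP-D3(BJ)/def2-SVP in the gas phase, in free energy (harmonic, 1 M), above the separated molecules. The treatment after Grimme, on that same standard state, brings a 31.0 kcal/mol barrier at ωB97M-V/def2-TZVP//B3LYP-D3(BJ)/def2-SVP in the gas phase, in free energy (low modes after Grimme, 1 M), above the separated molecules.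

Where does the step lead?

The ring has a -24.9 kcal/mol reaction energy at ωB97M-V/def2-TZVP//B3LYP-D3(BJ)/def2-SVP in the gas phase, in electronic energy, between the minima at the two ends of the path.

A second calculation finds a -21.0 kcal/mol reaction energy at B3LYP-D3(BJ)/def2-SVP in the gas phase, in electronic energy, between the minima at the two ends of the path.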